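Student: For `CCC[N:9]1CCCC1.C#C[CH2:3][Br:5]>>C#C[CH2:3][N+:9]1(CCC)CCCC1.[Br-:5]`, how high is the barrier, and what does the transition state look like?

Tutor: Let us begin where a forecaster began, with the structures alone. Seeing them, the forecaster thought that N9 would attack C3 from the back side and drive out the bromide in a single displacement.

The step drawn here, read from left to right, is a Menshutkin reaction (an amine with an alkyl halide).

Partner A is `CCC[N:9]1CCCC1`, which bears N9, and partner B is `C#C[CH2:3][Br:5]`, which bears C3 and Br5.

Read the drawing with me. Partner A carries N9 in a five-membered ring, with a propyl chain as its third substituent. Partner B has C3 joined to Br5 and to a carbon of the triple bond. In the same step, N9-C3 forms and C3-Br5 breaks.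

The forecaster reasoned that the alkyl groups made N9 a good nucleophile. It also reasoned that the ring pulled substituents back and left the lone pair accessible. The triple bond beside C3 could overlap with the bonds forming and breaking there, and that overlap should lower the barrier. A carbon with only two hydrogens should be an open target, and bromide should be a good leaving group. From these features the forecaster inferred a figure for the barrier.

For the geometry, the forecaster pictured C3-Br5 stretched beyond its normal length and N9-C3 still long. It reasoned that a neutral amine going to a charge-separated ion pair should give a central transition state.

Now we can open the calculation. For what comes next, here the level is ωB97M-V/def2-TZVP//B3LYP-D3(BJ)/ma-def2-SVP (with p functions on hydrogen) in a conductor-like polarizable continuum model of acetonitrile, energies are told in free energy (low modes after Grimme, 1 M) and a barrier is measured from the complex of the two partners, save where something else is named; the geometries were optimised in that medium too.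

The path itself is the place to begin. The path has a single stage.

How high is the climb? The barrier in free energy (low modes after Grimme, 1 M) above the complex of the two partners in a conductor-like polarizable continuum model of acetonitrile, always with the saddle point and the minima on both sides as optimised at B3LYP-D3(BJ)/ma-def2-SVP (with p functions on hydrogen), comes to 7.2 kcal/mol at B3LYP-D3(BJ)/ma-def2-SVP (with p functions on hydrogen), 8.1 kcal/mol at B3LYP-D3(BJ)/def2-TZVP, 13.6 kcal/mol at M06-2X/def2-TZVP, 11.1 kcal/mol at PBE0-D3(BJ)/def2-TZVP and 14.4 kcal/mol at ωB97M-V/def2-TZVP. The blind forecast of 17.0 kcal/mol for the barrier in free energy (low modes after Grimme, 1 M) above the complex of the two partners at ωB97M-V/def2-TZVP//B3LYP-D3(BJ)/ma-def2-SVP (with p functions on hydrogen) in a conductor-like polarizable continuum model of acetonitrile came out 2.6 kcal/mol too high.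

Across the whole step, the calculation reaches a reaction energy that comes to -22.3 kcal/mol between the minima at the two ends of the path, in free energy (low modes after Grimme, 1 M) at ωB97M-V/def2-TZVP//B3LYP-D3(BJ)/ma-def2-SVP (with p functions on hydrogen) in a conductor-like polarizable continuum model of acetonitrile.

What do the two partners bring to that climb? Start with their frontier orbitals. The gap from the HOMO of partner A to the LUMO of partner B at B3LYP-D3(BJ)/ma-def2-SVP (with p functions on hydrogen), 4.5 eV, is smaller than the gap from the HOMO of partner B to the LUMO of partner A at B3LYP-D3(BJ)/ma-def2-SVP (with p functions on hydrogen), 8.2 eV.

Next, consider the price of pulling each partner into its shape at the saddle point. The electronic distortion energy of partner A at B3LYP-D3(BJ)/ma-def2-SVP (with p functions on hydrogen) in a conductor-like polarizable continuum model of acetonitrile, 0.6 kcal/mol, is smaller than that of partner B, 13.6 kcal/mol. Against that stands an electronic interaction energy of -13.0 kcal/mol between the two distorted partners at the transition state at B3LYP-D3(BJ)/ma-def2-SVP (with p functions on hydrogen) in a conductor-like polarizable continuum model of acetonitrile.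

Now take the geometry, starting with the bond that must break. The optimised complex has C3-Br5 at 2.02 Å at the reactant end of the path. Then comes C3-Br5 at 2.43 Å at the transition state. The forecast of 2.45 Å for C3-Br5 came out 0.02 Å too long, which counts as a hit.

Now the bond that must form. The saddle point shows N9-C3 at 2.38 Å. The forecast of 2.10 Å for N9-C3 came out 0.28 Å too short. Subsequently the path reaches N9-C3 at 1.53 Å at the product end of the path.

The three reacting atoms make an angle N9-C3-Br5 of 164° at the transition state.

Lengths are one measure, and electrons give us another. Before we use it, note that the bond orders are of Wiberg's kind, in the IAO basis and the charges are IAO charges, at B3LYP-D3(BJ)/ma-def2-SVP (with p functions on hydrogen).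

Look at the atom that departs. Its starting value is Br5 with a charge of -0.13 e at the reactant end of the path, and the saddle point has Br5 with a charge of -0.53 e at the transition state. Between the partners, partner A has given up 0.27 e of charge at the transition state, and partner B has taken up 0.27 e of charge at the transition state.

How far have the bonds come? The calculation assigns N9-C3 with a bond order of 0.24 at the transition state and C3-Br5 with a bond order of 0.51. Measured along the way, N9-C3 has covered 25% of the way to its product bond order, and C3-Br5 has covered 45% of the way to its product bond order. The two forming and breaking bonds have made 35% of their change in bond order on average.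

That brings us to your second question, the look of the saddle point: the blind forecast that the transition state would be central does not hold: the transition state is early.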